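`COC(=O)c1ccc([C:7]2=[CH:5][C:6](=O)[C@@H:4]2C)cc1>>COC(=O)c1ccc(/[C:7]([CH:5]=[C:6]=O)=[CH:4]\C)cc1`

`CO[C:7]1=[CH:5][C:6](=O)[C@H:4]1C>>CO/[C:7]([CH:5]=[C:6]=O)=[CH:4]\C`

As drawn, from left to right, either reaction is an electrocyclic ring opening of a cyclobutenone to a vinylketene.

The single change between the two structures is the group on C7: a 4-(methoxycarbonyl)phenyl group in the 4-(methoxycarbonyl)phenyl member, a methoxy group in the methoxy member. Each starting material is a four-membered ring of C4, C5, C6 and C7. C6 is a ketone carbon, C5-C7 is the ring double bond, and C4 carries a methyl group and a hydrogen. In both reactions one bond breaks, C6-C4, and that opens the ring; no new link between atoms forms. In the same step C5-C7 drops to a single bond, while C7-C4 and C6-C5 each rise to a double bond.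

The changed group is attached directly to C7. That atom is neither end of the breaking bond: it sits next to C4, the end of C6-C4 that carries the methyl group. In the methoxy member an oxygen is bonded to C7. In the 4-(methoxycarbonyl)phenyl member a benzene ring is bonded to C7, with the ester group para to that link. Each product is an open-chain vinylketene. C6 is the ketene carbon, double-bonded to its oxygen and to C5, and C7 holds the changed group and has a double bond to C4. As drawn, the methyl group on C4 stands cis to the changed group on C7.

No structure is optimised anew in the solvent model: the geometries are the gas-phase ones; every barrier below is an electronic energy at B3LYP-D3(BJ)/def2-SVP; both members' barriers are counted from the reactant at its lowest located minimum; at 1.0 kcal/mol or less a gap counts as too close to call. The barriers in the gas phase are 25.1 kcal/mol for the 4-(methoxycarbonyl)phenyl member and 23.8 kcal/mol for the methoxy member, a gap of 1.3 kcal/mol with the methoxy member as the lower. The 4-(methoxycarbonyl)phenyl member's barrier stands at 26.2 kcal/mol and the methoxy member's at 25.0 kcal/mol in a conductor-like polarizable continuum model of toluene: the methoxy member has the lower barrier, by 1.2 kcal/mol. From the gas phase to the conductor-like model of toluene the 4-(methoxycarbonyl)phenyl member's barrier moves by +1.1 kcal/mol and the methoxy member's by +1.2 kcal/mol; the methoxy member's barrier less the 4-(methoxycarbonyl)phenyl member's makes a gap of -1.3 kcal/mol before the change and of -1.2 kcal/mol after, a move of 0.1 kcal/mol. For the 350 pairs counted in this class, which 307 reactions make up, the median size of a barrier's move is 0.8 kcal/mol, that of a gap's move 0.2 kcal/mol; 0.4 kcal/mol or less is the move of eight gaps in ten; 237 of the pairs have a gap that is called in the gas phase: in the conductor-like model of toluene the order is kept in 224 of these, turned round in none and too close to call in 13; the count takes in this pair too. Turning to a further pair of the class, carry the gap over from the gas phase to the conductor-like model of toluene unchanged and allow 0.4 kcal/mol, which covers eight cases of ten; a barrier by itself moves by 0.8 kcal/mol in the median, at least twice as far as a gap (0.2 kcal/mol); what is counted is what the change of medium does to a pair's gap, not the error of the continuum model. This pair's gap moves by 0.1 kcal/mol, within the allowance of 0.4 kcal/mol; the pair's order holds: the methoxy member has the lower barrier in the gas phase and in the conductor-like model of toluene.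

How often such an estimate holds was counted on some computed cases of the class; for further cases it may hold less often.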